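`[N-:5]=[N+:7]=[O:4].C[C:1]#[C:9]c1ccccc1Cl`

We start at the board with the ring of five atoms in which the bonds change at the saddle point, O4, N7, N5, C1 and C9, and the reaction that brings them there is `[N-:5]=[N+:7]=[O:4].C[C:1]#[C:9]c1ccccc1Cl>>C[c:1]1[n:5][n:7][o:4][c:9]1-c1ccccc1Cl`. The step drawn here, read from left to right, is a 1,3-dipolar cycloaddition of nitrous oxide to an alkyne. Let us read the two sides. O4 and N5 are the two ends of the three-atom chain of `[N-:5]=[N+:7]=[O:4]`, with N7 in the middle. In `C[C:1]#[C:9]c1ccccc1Cl`, C1 carries the methyl group and C9 carries the chlorophenyl group. Two bonds form, O4-C9 and N5-C1.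

The saddle point and the minima on both sides were optimised at B3LYP-D3(BJ)/def2-SVP, and every other level we take up today is a single point on those structures. How high is the barrier, what is the reaction energy, and how far do these numbers differ from level to level? Energies are given in electronic energy at B3LYP-D3(BJ)/def2-SVP in the gas phase and a barrier is counted from the separated molecules, unless something else is named. The calculation gives a 24.5 kcal/mol barrier in electronic energy above the separated molecules at B3LYP-D3(BJ)/def2-SVP in the gas phase. For the step from end to end we write down a reaction energy that comes to -42.0 kcal/mol in electronic energy between the separate, relaxed molecules of the two sides at B3LYP-D3(BJ)/def2-SVP in the gas phase.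

Now we keep the functional and change the basis set. One single point brings a 22.9 kcal/mol barrier in electronic energy above the separated molecules at B3LYP-D3(BJ)/6-31G(d)//B3LYP-D3(BJ)/def2-SVP in the gas phase. Beside it stands a reaction energy that comes to -45.6 kcal/mol in electronic energy between the separate, relaxed molecules of the two sides at B3LYP-D3(BJ)/6-31G(d)//B3LYP-D3(BJ)/def2-SVP in the gas phase. Set against B3LYP-D3(BJ)/def2-SVP, B3LYP-D3(BJ)/6-31G(d)//B3LYP-D3(BJ)/def2-SVP lowers the barrier, counted from the separated molecules, by 1.6 kcal/mol; both barriers are in electronic energy in the gas phase.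

A second single point brings a 27.5 kcal/mol barrier in electronic energy above the separated molecules at B3LYP-D3(BJ)/def2-TZVP//B3LYP-D3(BJ)/def2-SVP in the gas phase. Beside it we put a reaction energy that comes to -36.0 kcal/mol in electronic energy between the separate, relaxed molecules of the two sides at B3LYP-D3(BJ)/def2-TZVP//B3LYP-D3(BJ)/def2-SVP in the gas phase. Set against B3LYP-D3(BJ)/def2-SVP, B3LYP-D3(BJ)/def2-TZVP//B3LYP-D3(BJ)/def2-SVP raises the barrier, counted from the separated molecules, by 3.0 kcal/mol; both barriers are in electronic energy in the gas phase.

Next we change the functional and go back to the basis set of the geometry. The board now carries a 25.3 kcal/mol barrier in electronic energy above the separated molecules at PBE0-D3(BJ)/def2-SVP//B3LYP-D3(BJ)/def2-SVP in the gas phase. The step as a whole shows a reaction energy that comes to -47.5 kcal/mol in electronic energy between the separate, relaxed molecules of the two sides at PBE0-D3(BJ)/def2-SVP//B3LYP-D3(BJ)/def2-SVP in the gas phase. Set against B3LYP-D3(BJ)/def2-SVP, PBE0-D3(BJ)/def2-SVP//B3LYP-D3(BJ)/def2-SVP moves the barrier, counted from the separated molecules, by 0.8 kcal/mol: the two values count as about the same; both barriers are in electronic energy in the gas phase.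

We hold that functional and pair it with the basis set of the second single point. Here we note a 27.5 kcal/mol barrier in electronic energy above the separated molecules at PBE0-D3(BJ)/def2-TZVP//B3LYP-D3(BJ)/def2-SVP in the gas phase. Next to it goes a reaction energy that comes to -43.6 kcal/mol in electronic energy between the separate, relaxed molecules of the two sides at PBE0-D3(BJ)/def2-TZVP//B3LYP-D3(BJ)/def2-SVP in the gas phase. Set against B3LYP-D3(BJ)/def2-SVP, PBE0-D3(BJ)/def2-TZVP//B3LYP-D3(BJ)/def2-SVP raises the barrier, counted from the separated molecules, by 3.0 kcal/mol; both barriers are in electronic energy in the gas phase.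

Last comes a level that differs in functional and basis set alike. We write up a 30.1 kcal/mol barrier in electronic energy above the separated molecules at ωB97X-D/6-311+G(d,p)//B3LYP-D3(BJ)/def2-SVP in the gas phase. Under it goes a reaction energy that comes to -42.2 kcal/mol in electronic energy between the separate, relaxed molecules of the two sides at ωB97X-D/6-311+G(d,p)//B3LYP-D3(BJ)/def2-SVP in the gas phase. Set against B3LYP-D3(BJ)/def2-SVP, ωB97X-D/6-311+G(d,p)//B3LYP-D3(BJ)/def2-SVP raises the barrier, counted from the separated molecules, by 5.6 kcal/mol; both barriers are in electronic energy in the gas phase.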